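`C[c:10]1[n:8][cH:7][cH:3][n:9][n:11]1.CS[C:2](C)=[CH2:5]>>CS[C@@:2]1(C)[C@:10]2(C)[N:8]=[CH:7][C@@H:3]([N:9]=[N:11]2)[CH2:5]1`

`C[c:10]1[n:8][cH:7][cH:3][n:9][n:11]1.C[C:2](C)=[CH2:5]>>C[C@:10]12[N:8]=[CH:7][C@H:3]([N:9]=[N:11]1)[CH2:5][C:2]2(C)C`

Taken from left to right as drawn, each of the two reactions is a Diels-Alder reaction of an azine with an alkene or allene.

The single change between the two structures is the group on C2: a methylthio group in the methylthio member, a methyl group in the methyl member. On the left-hand side of each reaction stand two separate molecules. One is a six-membered ring of three nitrogen atoms (N8, N9, N11) and three carbon atoms (C3, C7, C10), with a methyl group on C10. The other is an alkene whose C2 carries the varied group and a methyl group, and whose C5 is a methylene end. On the right-hand side stands one bicyclic molecule. In both members it has two bonds that the left-hand side lacks, C10-C2 and C3-C5, and C2-C5 drops to a single bond. Three bridges of two atoms each link C10 and C3: C2-C5, N11-N9 and N8-C7. N11-N9 and N8-C7 are drawn as double bonds; C10-N11, C10-N8, N9-C3 and C7-C3 are drawn as single bonds. The varied group stands directly on C2, an atom whose bonds change, on both sides: on the left at the alkene carbon, on the right at the ring carbon bonded to C10 and C5.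

The level B3LYP-D3(BJ)/def2-SVP and the gas phase are common to the four reaction energies; the same structures, optimised at B3LYP-D3(BJ)/def2-SVP, are used for both kinds of energy, and the harmonic frequencies come from that level; one definition serves both members: right-hand side less left-hand side, taken between the separate, relaxed molecules of the two sides; lower means further towards the negative; at 1.0 kcal/mol or less apart, two reaction energies are too close to call; the conditions behind a free energy are an ideal gas at 1 atm for each molecule, and 298.15 K; both reactions join two molecules into one; the entropy lost with the free motion of two molecules enters only the free energy, with a plus sign.

For the reaction energy in electronic energy the calculation returns -9.7 kcal/mol for the methylthio member and -11.2 kcal/mol for the methyl member: a difference of 1.5 kcal/mol, and the methyl member lies lower.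

The methylthio member has a reaction energy of 9.9 kcal/mol in free energy, the methyl member one of 8.2 kcal/mol; the difference comes to 1.7 kcal/mol, and the lower value belongs to the methyl member.

The methyl member's reaction energy less the methylthio member's equals the energy of an exchange on paper, in which the methyl member's reaction runs forwards and the methylthio member's backwards.

The step from electronic energy to free energy changes the reaction energy of the methylthio member by +19.6 kcal/mol and that of the methyl member by +19.4 kcal/mol: the difference goes from -1.5 kcal/mol to -1.7 kcal/mol, a change of 0.2 kcal/mol.

For this class the count runs over 319 pairs, which draw on 277 reactions: one reaction energy shifts by 18.9 kcal/mol and a pair's difference by 0.6 kcal/mol (median sizes); in eight pairs out of ten the difference changes by 1.1 kcal/mol at most; for the 233 pairs that can be ranked in electronic energy, the ranking in free energy is the same in 213, reversed in none and too close to call in 20; this pair is one of the pairs counted for the class.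

For one more pair from the class, carry the difference in electronic energy over unchanged; eight times out of ten the difference in free energy lies within 1.1 kcal/mol of that; of the 233 ranked pairs the ranking survives in 213; one reaction energy alone shifts by 18.9 kcal/mol in the median, at least double the 0.6 kcal/mol of a difference; agreement between the two settings is counted; the accuracy of the harmonic treatment is a separate matter.

For this pair the rule is off by 0.2 kcal/mol, a miss within the 1.1 kcal/mol that covers eight pairs in ten; the ranking is the same both times: the methyl member lies lower in electronic energy and in free energy.

How often such an estimate holds was counted on some computed cases of the class; for further cases it may hold less often.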